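`c1coc([C:5](=[O:9])[SiH3:3])n1>>c1coc([C:5][O:9][SiH3:3])n1`

`Cc1ccc([C:5](=[O:9])[SiH3:3])cc1>>Cc1ccc([C:5][O:9][SiH3:3])cc1`

The pair shown is made of two reactions of a single class: from left to right as drawn, a 1,2-shift of silicon from carbon to oxygen in an acylsilane each time.

The single change between the two structures is the group on C5: the oxazol-2-yl member carries a five-membered ring there, the 4-methylphenyl member a six-membered carbon ring with a methyl group. On the left-hand side of each reaction stands the acylsilane, with C5 bonded to that group, doubly bonded to O9 and singly bonded to Si3, which bears three hydrogens. On the right-hand side stands an isomer in which Si3 is bonded to O9 and C5 has two bonds, one to the group and one to O9. The new bond on the right-hand side is Si3-O9. Si3-C5 is lost, and C5-O9 drops to a single bond. The group is bonded directly to C5 on both sides, which places it on an atom whose bonds change. In the oxazol-2-yl member, C5 is attached to the ring carbon that lies between the ring oxygen and the ring nitrogen. In the 4-methylphenyl member, C5 is attached to a ring carbon, and the methyl group stands para to it, further off from the atoms whose bonds change.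

The reaction energies compared come from the single level B3LYP-D3(BJ)/def2-SVP, for the gas phase; reactants and products keep the structures optimised at B3LYP-D3(BJ)/def2-SVP, where their harmonic frequencies are computed as well; lower means further towards the negative; at 1.0 kcal/mol or less apart, two reaction energies are too close to call; right-hand side less left-hand side, taken between the reactant and the product, each at its lowest located minimum: that is either member's reaction energy; each free energy is that of ideal gases at 1 atm and 298.15 K.

In electronic energy the oxazol-2-yl member shows a reaction energy of 34.6 kcal/mol, the 4-methylphenyl member one of 32.7 kcal/mol, so that the 4-methylphenyl member lies 1.9 kcal/mol lower.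

The reaction energies in free energy are 34.0 kcal/mol (the oxazol-2-yl member) and 32.9 kcal/mol (the 4-methylphenyl member); the difference comes to 1.1 kcal/mol, and the lower value belongs to the 4-methylphenyl member.

On paper, the 4-methylphenyl member's reaction forwards and the oxazol-2-yl member's backwards add up to an exchange, whose energy is the 4-methylphenyl member's reaction energy less the oxazol-2-yl member's.

On going from electronic energy to free energy the reaction energy of the oxazol-2-yl member shifts by -0.6 kcal/mol, the one of the 4-methylphenyl member by +0.2 kcal/mol; the difference reads -1.9 kcal/mol in electronic energy and -1.1 kcal/mol in free energy and so changes by 0.8 kcal/mol.

The count for this class covers 98 pairs built from 80 reactions: a reaction energy shifts by 0.8 kcal/mol in the median, a difference by 0.4 kcal/mol (sizes only); eight in ten differences change by 0.6 kcal/mol at most; a lower member can be named in electronic energy in 47 pairs: in free energy the same member is lower in 41, the other in none, and the call is too close in 6; this pair is part of that count.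

On a further pair from this class, no correction is applied: the difference in electronic energy is taken over in free energy, and eight times out of ten that misses by 0.6 kcal/mol or less; the ranking is kept in 41 of 47 ranked pairs; for a single reaction energy the median shift is 0.8 kcal/mol, two times the difference's 0.4 kcal/mol or more; the 0.6 kcal/mol reflects how the differences scatter, not how accurate the harmonic treatment is.

This pair's own difference changes by 0.8 kcal/mol between the two settings, outside the rule's 0.6 kcal/mol; the 4-methylphenyl member stays the lower member, in electronic energy and in free energy.

How often such an estimate holds was counted on some computed cases of the class; for further cases it may hold less often.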